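Student: What happens in this step, and what can be said about its barrier?

Tutor: Take the groups on the reacting atoms straight from the drawing: `C/[N:1]=[C:2](\C)[O:9][C:8](=O)c1ccccc1Cl>>C[N:1]([C:2](C)=[O:9])[C:8](=O)c1ccccc1Cl`. As drawn, from left to right, this step is a Mumm rearrangement. The reactant is an open-chain isoimide and the product is an imide. They are isomers, so no atom comes in from outside and none leaves. Start at N1. It carries a methyl group and is doubly bonded to C2, and it has no other neighbour. C2 carries a methyl group of its own and a single bond to O9. O9 is the bridge of the reactant, joining C2 to C8. C8 is a carbonyl carbon with its own doubly bonded oxygen, and its remaining neighbour is a carbon of a benzene ring. That ring holds a chlorine on the ring carbon next to the one that bears C8. Together, C8, its carbonyl oxygen and the chlorinated ring make up a chlorobenzoyl group, and this group is attached through O9 in the reactant. Neither methyl group and no atom of the ring takes part in a bond that changes.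

Now read across the arrow. N1-C8 forms, a new bond between the nitrogen and the carbonyl carbon. O9-C8 breaks. The chlorobenzoyl group has therefore passed from O9 to N1. C2-O9 rises to a double bond, and C2-N1 drops to a single bond. In the product, N1 bears three carbons, namely its methyl group, C2 and C8, and C2 is the carbonyl carbon of an acetyl group with O9 as its oxygen.

Geometries from B3LYP-D3(BJ)/def2-SVP; on them electronic energies in the gas phase, barriers from the reactant at its lowest located minimum. At B3LYP-D3(BJ)/def2-SVP this step's barrier is 17.3 kcal/mol, at B3LYP-D3(BJ)/def2-TZVP 17.4 kcal/mol: a move by +0.1 kcal/mol. Its class, 39 steps computed alike, has a median of 0.0 kcal/mol for that change, with eight of ten from -0.5 kcal/mol to +0.5 kcal/mol: this step lies inside that span. Between B3LYP-D3(BJ)/def2-SVP and B3LYP-D3(BJ)/def2-TZVP the class's median move is small, 0.0 kcal/mol: on a next step of this class computed alike it is the allowance that counts: 0.5 kcal/mol around the barrier at B3LYP-D3(BJ)/def2-SVP with the median added, as in eight of ten or more of these steps. For this step too the sum came within the allowance: 17.3 kcal/mol, 0.1 kcal/mol from its barrier at B3LYP-D3(BJ)/def2-TZVP.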